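`CCOC(=O)/[CH:6]=[CH:2]/[O:4][CH2:5][C:3]#[CH:1]>>CCOC(=O)[C@H:6]([CH:1]=[C:3]=[CH2:5])[CH:2]=[O:4]` is the ethoxycarbonyl member, and `C[Si](C)(C)O/[CH:6]=[CH:2]/[O:4][CH2:5][C:3]#[CH:1]>>C[Si](C)(C)O[C@H:6]([CH:1]=[C:3]=[CH2:5])[CH:2]=[O:4]` is the trimethylsiloxy member. One class holds both reactions shown: taken from left to right as drawn, either one is a propargyl Claisen-type [3,3]-sigmatropic rearrangement to an allene.

Both reactions share one chain of six atoms, C6, C2, O4, C5, C3 and C1, and the bond changes along it are identical. On the left-hand side of each stands an open-chain ether: C6-C2 is a double bond, O4 joins C2 to the methylene carbon C5, and C5 carries the alkyne C3-C1, with C1 as its terminal carbon. On the right-hand side of each stands an aldehyde that bears an allene. The right-hand side has the new bond C6-C1, and O4-C5 is gone. C2-O4 rises to a double bond, and C2 and O4 are now the aldehyde group. C6-C2 drops to a single bond. C5-C3 rises to a double bond, while C3-C1, a triple bond on the left, is a double bond on the right; C1, C3 and C5 are the allene, with C5 as its methylene end. The one group that is changed is the substituent on C6: an ethoxycarbonyl group, attached through its carbonyl carbon, in the ethoxycarbonyl member, and a trimethylsiloxy group, attached through its oxygen, in the trimethylsiloxy member. On each side of both reactions this group sits directly on C6, an atom whose bonds change.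

Both reaction energies are defined alike: the difference between the reactant and the product, each at its lowest located minimum, with the left-hand side subtracted; neither the level nor the medium changes: each number is a reaction energy at B3LYP-D3(BJ)/def2-SVP in the gas phase; neither kind of energy has structures of its own: structures and harmonic frequencies are those of B3LYP-D3(BJ)/def2-SVP; lower means more negative or less positive, and a lower member is named only where the two differ by more than 1.0 kcal/mol; the conditions behind a free energy are an ideal gas at 1 atm for each molecule, and 298.15 K. For the reaction energy in electronic energy the calculation returns -15.9 kcal/mol for the ethoxycarbonyl member and -26.4 kcal/mol for the trimethylsiloxy member; the trimethylsiloxy member's reaction energy is the lower of the two, by 10.5 kcal/mol. In free energy the ethoxycarbonyl member shows a reaction energy of -18.2 kcal/mol, the trimethylsiloxy member one of -25.5 kcal/mol, so that the trimethylsiloxy member lies 7.3 kcal/mol lower. The difference, the trimethylsiloxy member's reaction energy less the ethoxycarbonyl member's, is itself a reaction energy: that of a formal exchange, the trimethylsiloxy member's reaction run forwards and the ethoxycarbonyl member's run backwards. The shifts from electronic energy to free energy are -2.3 kcal/mol (the ethoxycarbonyl member) and +0.9 kcal/mol (the trimethylsiloxy member); the difference between the two changes by 3.2 kcal/mol, from -10.5 kcal/mol to -7.3 kcal/mol. The count for this class covers 79 pairs built from 54 reactions: the median sizes are 1.2 kcal/mol for the shift of a reaction energy and 0.9 kcal/mol for the change of a difference; in eight pairs out of ten the change stays at 1.5 kcal/mol or less; for the 69 pairs that can be ranked in electronic energy, the ranking in free energy is the same in 67, reversed in none and too close to call in 2; this pair is part of that count. In the case of one more pair from this class, the difference in electronic energy is kept as the estimate in free energy, with 1.5 kcal/mol either way covering eight cases out of ten; of the 69 ranked pairs the ranking survives in 67; for a single reaction energy the median shift is 1.2 kcal/mol, above the difference's 0.9 kcal/mol yet under two times that; what is measured is the change of the kind of energy, not the error of the harmonic treatment. This pair's own difference changes by 3.2 kcal/mol between the two settings, outside the rule's 1.5 kcal/mol; in electronic energy as in free energy, the lower reaction energy belongs to the trimethylsiloxy member.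

How often such an estimate holds was counted on some computed cases of the class; for further cases it may hold less often.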